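The question is how far the barrier of the step `[O:6]=[C:5]=[CH2:8].O=[C:4](O)[NH2:3]>>O=[C:4](O)[CH2:8][C:5](=[O:6])[NH2:3]` stands apart between two calculations on one set of geometries, where this step lies among its class, and what allowance goes with a next step of the class. As drawn, ketene `[CH2:8]=[C:5]=[O:6]` has C8 as a methylene end, double-bonded to C5, and C5 carries O6 by a second double bond. Carbamic acid `[NH2:3][C:4](=O)O` has C4 as its central carbon, bearing a doubly bonded oxygen, a hydroxyl group and N3, and N3 is an amino group with two hydrogens. A carbon-carbon bond forms, a carbon-nitrogen bond forms, a carbon-nitrogen bond breaks and a carbon-carbon double bond becomes a single bond: this step and the other members of its class, steps that start from two molecules, taken from a public data set and computed anew, share this pattern of bonds. Membership goes by the changing bonds and by which of them share an atom, not by what else the molecules bear; the largest member has 10 non-hydrogen atoms. Two bonds form in this step, C8-C4 and C5-N3, and one breaks, C4-N3. The methylene end C8 takes up C4, and the ketene carbon C5 takes up N3, while C8-C5 drops to a single bond. At the saddle point, four of the five labelled atoms form a ring, and the other labelled atom lies outside it. In the product `[NH2:3][C:5](=[O:6])[CH2:8][C:4](=O)O`, C8 is a methylene carbon between C4 and C5; C4 now heads a carboxylic acid group, and C5, with O6 and N3 on it, heads a primary amide group. Counted from the separated molecules: electronic energies, gas phase, geometries from B3LYP-D3(BJ)/def2-SVP throughout. -4.6 kcal/mol: by so much this step's barrier moves from B3LYP/def2-SVP, 43.0 kcal/mol, to B3LYP-D3(BJ)/def2-SVP, 38.4 kcal/mol. Among the 217 steps of its class computed alike the median move is -7.1 kcal/mol; between -9.3 kcal/mol and -5.9 kcal/mol lie eight of ten: this step lies over the upper end of that span. Take the barrier at B3LYP/def2-SVP of a next step computed alike and add the median of its class; the barrier at B3LYP-D3(BJ)/def2-SVP should lie within 2.2 kcal/mol of that: eight of ten or more of the counted steps lay inside. Left as it stands, this step's 43.0 kcal/mol at B3LYP/def2-SVP lies 4.6 kcal/mol from its barrier at B3LYP-D3(BJ)/def2-SVP; adding the median gives 35.9 kcal/mol and leaves 2.5 kcal/mol: outside the allowance. The 217 steps counted include this step.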